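In `Fc1ccc(/[N:1]=[CH:3]/[O:8][c:4]2ccccc2)cc1>>Fc1ccc([N:1]([CH:3]=[O:8])[c:4]2ccccc2)cc1`, one bond has to be made, C4-N1, and one has to be broken, C4-O8. Both belong to C4, the ring carbon of the unsubstituted phenyl group, which is joined to O8 on the left of the arrow and to N1 on the right. C4 keeps its two ring neighbours throughout, and only its third partner is exchanged. O8 and N1 are both attached to C3. The phenyl group thus passes from one end of a three-atom chain to the other. The chain itself stays intact, with N1, C3 and O8 linked in that order on both sides of the arrow. Drawn double in the reactant, C3-N1 drops to a single bond. Drawn single in the reactant, O8-C3 rises to a double bond. The double bond of the chain thus passes from the nitrogen end to the oxygen end. One hydrogen stands on C3 on both sides of the arrow. N1 starts with two neighbours, the fluorophenyl ring and C3, and finishes with three: that ring, C3 and C4. O8 starts with two neighbours, C3 and C4, and finishes with one, C3. The product is a formamide whose nitrogen carries two aryl groups, one phenyl and one fluorophenyl. The fluorine stands para to N1 on the second ring, and its carbon-fluorine bond is untouched. Each of the two rings is six-membered on both sides of the arrow. No atom is lost or added, and neither structure bears a formal charge. The tally is short: one bond forms, one breaks, and two change order. How high is the barrier to this transfer?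

No structure was relaxed in a solvent: each number there rests on single points at the gas-phase geometries and is set against the gas phase; energies are electronic, at B3LYP-D3(BJ)/def2-SVP, the barrier counted from the minimum at the reactant end of the path; 0.5 kcal/mol or less counts as about the same. For this transfer of the phenyl group the calculation gives a barrier of 44.8 kcal/mol in the gas phase. In acetonitrile the conductor-like model lowers the barrier by 2.3 kcal/mol and SMD lowers it by 2.6 kcal/mol. In toluene the conductor-like model lowers the barrier by 1.2 kcal/mol and SMD lowers it by 1.3 kcal/mol. Of the two solvents in the conductor-like model, acetonitrile gives the lower barrier, by 1.1 kcal/mol. Charges are IAO charges. The labelled atoms are N1, the nitrogen; C3, the carbon that bears the hydrogen; C4, the phenyl ring carbon; and O8, the oxygen; at them C4-N1 forms, C4-O8 breaks, O8-C3 rises to a double bond and C3-N1 drops to a single bond. The labelled atoms bear about as much charge, whatever its sign, at the transition state as at the reactant end of the path. Of every 100 steps computed alike whose labelled atoms bear about as much charge, signs aside, at the transition state, acetonitrile in the conductor-like model lowers the barrier in 46, leaves it about the same in 36 and raises it in 18: this step is one of the 46 with the lower barrier; in SMD acetonitrile lowers this step's barrier.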